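Take the bonds in `CC(C)/[CH:1]=[S+:9]/[O-:3].c1coc([C:5]#[CH:8])n1>>CC(C)[C@@H:1]1[S:9][O:3][CH:8]=[C:5]1c1ncco1`. C1-C5 and O3-C8 are the two bonds that have to form. C1-S9 drops to a single bond, and C5-C8 drops from a triple bond to a double bond. Now read the right-hand side: the product holds a five-membered ring of C1, S9, O3, C8 and C5, with the isopropyl group on C1 and the oxazole ring on C5.

The step drawn here, read from left to right, is a 1,3-dipolar cycloaddition of a sulfine (a thiocarbonyl oxide) to an alkyne.

So what does it cost you to reach that ring? How high is the saddle point on the way there? And when someone quotes you "the barrier", which number do they mean? One saddle point can carry several numbers, all of them correct, so let us walk through them one kind of energy at a time, and ask at each stage how far the number has moved.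

The level is ωB97M-V/def2-TZVP//B3LYP-D3(BJ)/def2-SVP in the gas phase and the energies are given in electronic energy, unless something else is named; a barrier is counted from the separated molecules. Begin with the bare electronic energy: the calculation gives a barrier of 18.2 kcal/mol in electronic energy above the separated molecules at ωB97M-V/def2-TZVP//B3LYP-D3(BJ)/def2-SVP in the gas phase.

Now bring in the zero-point energy. What does that do? Going from electronic energy to electronic energy with zero-point energy at B3LYP-D3(BJ)/def2-SVP in the gas phase raises the barrier, counted from the separated molecules, by 1.1 kcal/mol. The step then carries a barrier of 19.3 kcal/mol in electronic energy with zero-point energy above the separated molecules at ωB97M-V/def2-TZVP//B3LYP-D3(BJ)/def2-SVP in the gas phase.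

And the enthalpy? Here you read a barrier of 18.9 kcal/mol in enthalpy above the separated molecules at ωB97M-V/def2-TZVP//B3LYP-D3(BJ)/def2-SVP in the gas phase. Seen as a shift, going from electronic energy to enthalpy at B3LYP-D3(BJ)/def2-SVP in the gas phase moves the barrier, counted from the separated molecules, by 0.6 kcal/mol, which counts as about the same.

What happens when you go on to free energy? The saddle point now stands at a barrier of 31.7 kcal/mol in free energy (harmonic, 1 atm) above the separated molecules at ωB97M-V/def2-TZVP//B3LYP-D3(BJ)/def2-SVP in the gas phase. As a shift, going from electronic energy to free energy (harmonic, 1 atm) at B3LYP-D3(BJ)/def2-SVP in the gas phase raises the barrier, counted from the separated molecules, by 13.5 kcal/mol.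

Next comes the treatment of the low modes, which is a choice you have to name whenever you quote a free energy. With that choice changed, the step shows a barrier of 32.9 kcal/mol in free energy (low modes after Grimme, 1 atm) above the separated molecules at ωB97M-V/def2-TZVP//B3LYP-D3(BJ)/def2-SVP in the gas phase.

One setting remains. A standard state fixes the reference at which a free energy is quoted: for dissolved molecules that reference is a concentration, for gases a pressure. Change that reference, and the harmonic treatment gives a barrier of 29.8 kcal/mol in free energy (harmonic, 1 M) above the separated molecules at ωB97M-V/def2-TZVP//B3LYP-D3(BJ)/def2-SVP in the gas phase. Keep the same reference with the Grimme treatment, and you arrive at a barrier of 31.0 kcal/mol in free energy (low modes after Grimme, 1 M) above the separated molecules at ωB97M-V/def2-TZVP//B3LYP-D3(BJ)/def2-SVP in the gas phase.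

Where does the step lead, once the ring is closed? The path ends with a reaction energy in electronic energy between the minima at the two ends of the path at ωB97M-V/def2-TZVP//B3LYP-D3(BJ)/def2-SVP in the gas phase that comes to -54.0 kcal/mol. The geometry method shows a reaction energy in electronic energy between the minima at the two ends of the path at B3LYP-D3(BJ)/def2-SVP in the gas phase that comes to -63.7 kcal/mol.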